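In `C[CH2:4][OH:6].CCC[N:3]=[C:1](C)C>>C[CH:4]=[O:6].CCC[NH:3][CH:1](C)C`, the carbon C4 carries a methyl group and one further hydrogen besides H4, and its oxygen O6 carries H6. In the other molecule, C1 carries two methyl groups and is doubly bonded to N3, and N3 carries a propyl group. Every group attached to these four atoms, apart from the two hydrogens that move, is thus an alkyl group or a hydrogen. H4 passes from C4 to C1, and H6 passes from O6 to N3. Two bonds form, H4-C1 and H6-N3, and two break, H4-C4 and O6-H6. C4-O6 rises to a double bond, and C1-N3 drops to a single bond.

The step drawn here, read from left to right, is an uncatalysed transfer of two hydrogens from an alcohol to an imine.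

The drawing tells which atoms change partners. The energy of that exchange is a matter for the calculation. The saddle point and the minima on both sides of it were optimised at B3LYP-D3(BJ)/def2-SVP in the gas phase, and M06-2X/6-31G(d) and ωB97X-D/6-311+G(d,p) are single points on those structures. What does each change of level do to the barrier? How high is the barrier at each level, and what is the reaction energy at each? Unless the sentence names something else, read every energy as electronic energy at B3LYP-D3(BJ)/def2-SVP in the gas phase and every barrier as measured from the separated molecules.

Of the two single-point levels, M06-2X/6-31G(d) comes up first. Going from B3LYP-D3(BJ)/def2-SVP to M06-2X/6-31G(d)//B3LYP-D3(BJ)/def2-SVP, in electronic energy in the gas phase, raises the barrier, counted from the separated molecules, by 8.0 kcal/mol. The other single-point level is ωB97X-D/6-311+G(d,p). Going from B3LYP-D3(BJ)/def2-SVP to ωB97X-D/6-311+G(d,p)//B3LYP-D3(BJ)/def2-SVP, in electronic energy in the gas phase, raises the barrier, counted from the separated molecules, by 7.9 kcal/mol. What, then, does the passage of H4 and H6 cost at each level? Keeping the structures of the saddle point and of the minima on both sides as B3LYP-D3(BJ)/def2-SVP gave them, the barrier in electronic energy above the separated molecules in the gas phase is 16.9 kcal/mol at B3LYP-D3(BJ)/def2-SVP, 24.9 kcal/mol at M06-2X/6-31G(d) and 24.8 kcal/mol at ωB97X-D/6-311+G(d,p).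

Now the two sides of the step: the alcohol and the imine on the left, the aldehyde and the amine on the right, each taken as a separate molecule. For this exchange of bonds the calculation gives a reaction energy that comes to -4.9 kcal/mol between the separate, relaxed molecules of the two sides, in electronic energy at B3LYP-D3(BJ)/def2-SVP in the gas phase. The next single point yields a reaction energy that comes to -4.4 kcal/mol between the separate, relaxed molecules of the two sides, in electronic energy at M06-2X/6-31G(d)//B3LYP-D3(BJ)/def2-SVP in the gas phase. The remaining one yields a reaction energy that comes to -4.2 kcal/mol between the separate, relaxed molecules of the two sides, in electronic energy at ωB97X-D/6-311+G(d,p)//B3LYP-D3(BJ)/def2-SVP in the gas phase.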